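The bonds to be made in `C=CC[N+:1](=[CH2:2])[O-:7].CN(C)C(=O)[CH:6]=[CH2:8]>>C=CC[N:1]1[CH2:2][CH2:8][C@@H:6](C(=O)N(C)C)[O:7]1` are C2-C8 and O7-C6, and with them the ring N1, C2, C8, C6, O7 closes. On one side stands `C=CC[N+:1](=[CH2:2])[O-:7]`, with C2 and O7 both bound to N1, and this molecule is common to both reactions. On the other side stands an alkene, with C8 at its unsubstituted end and C6 at the end that carries the varied group. In the dimethylcarbamoyl member this alkene is `[CH2:8]=[CH:6]C(=O)N(C)C`; in the propyl member it is `[CH2:8]=[CH:6]CCC`. In one, a carbonyl carbon is bound to C6; in the other, a chain of three saturated carbons. The varied group thus stands directly on an atom that gains a new bond, O7-C6, and C8, which takes up the other new bond, is joined to C6.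

What does this exchange do to the height of the barrier? Does it touch O7-C6 alone, or does it reach C2-C8 as well? And does the overall energy of the step move with it? Unless the sentence names something else, read every energy as electronic energy at ωB97M-V/def2-TZVP on geometries from B3LYP-D3(BJ)/def2-SVP in the gas phase and every barrier as measured from the separated molecules. In the calculation, from the dimethylcarbamoyl member to the propyl member the barrier in electronic energy above the separated molecules at ωB97M-V/def2-TZVP//B3LYP-D3(BJ)/def2-SVP in the gas phase goes up by 7.5 kcal/mol, from 4.9 kcal/mol to 12.4 kcal/mol.

What do the two saddle points look like? In each, the reacting atoms form a ring of five atoms. That of the dimethylcarbamoyl member is endo, with the amide carbonyl group s-cis to the reacting C6-C8 double bond; that of the propyl member is endo. The bond to inspect at the outset is O7-C6, on the carbon that carries the group. For this bond, O7-C6 at the transition state of the propyl member, 2.17 Å, is shorter than that bond at the transition state of the dimethylcarbamoyl member, 2.24 Å. The question then passes to the neighbouring carbon, C8. For the bond formed there, C2-C8 at the transition state of the propyl member, 2.18 Å, is longer than that bond at the transition state of the dimethylcarbamoyl member, 2.06 Å.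

Bond orders give a second measure: bond orders are Wiberg bond orders in the IAO basis, at B3LYP-D3(BJ)/def2-SVP. How far has each new bond come on the way to the product? At O7-C6, the share of its change in bond order that O7-C6 has made at the transition state of the dimethylcarbamoyl member, 30%, and that at the transition state of the propyl member, 34%, are about the same. Turning to C2-C8, the share of its change in bond order that C2-C8 has made at the transition state of the propyl member, 40%, is smaller than that at the transition state of the dimethylcarbamoyl member, 46%. As for the position of the saddle point on the path, the transition state is early in both members.

Where does the step end? The products are `C=CCN1CC[C@@H](C(=O)N(C)C)O1` and `C=CCN1CC[C@H](CCC)O1`. For these end points, the reaction energy in electronic energy between the separate, relaxed molecules of the two sides at ωB97M-V/def2-TZVP//B3LYP-D3(BJ)/def2-SVP in the gas phase for the dimethylcarbamoyl member, -37.7 kcal/mol, and that for the propyl member, -37.3 kcal/mol, are about the same. The barriers can also be read at the level used for the geometries, and there the barrier in electronic energy above the separated molecules at B3LYP-D3(BJ)/def2-SVP in the gas phase for the dimethylcarbamoyl member, -1.8 kcal/mol, is lower than that for the propyl member, 7.1 kcal/mol.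

And the O7-C6 distance at the transition state, beside the barrier?

In this pair the lower barrier in electronic energy above the separated molecules at ωB97M-V/def2-TZVP//B3LYP-D3(BJ)/def2-SVP in the gas phase goes with the longer O7-C6 distance at the transition state.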